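Take nothing on trust and begin with the drawing. In the alcohol `CCC[CH2:1][OH:6]`, C1 carries a propyl chain, the hydroxyl oxygen O6 and two hydrogens, one of them H1; O6 carries H6. In the imine `C/[N:7]=[CH:2]/CCC#N`, C2 is double-bonded to N7, N7 bears a methyl group, and C2 bears a chain in which two methylene groups lead to a cyano group. The drawing shows no metal and no acid. The whole change as drawn is `CCC[CH2:1][OH:6].C/[N:7]=[CH:2]/CCC#N>>CCC[CH:1]=[O:6].C[NH:7][CH2:2]CCC#N`.

The step drawn here, read from left to right, is an uncatalysed transfer of two hydrogens from an alcohol to an imine.

Two bonds form, H1-C2 and H6-N7, and two break, H1-C1 and O6-H6. C1-O6 rises to a double bond and C2-N7 drops to a single bond.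

The forecaster expected one transition state with both hydrogens in flight, so the path should run in one stage. The forecaster reasoned that neither partner was activated and that no metal or acid polarised the imine, so the barrier should be high. The forecaster reasoned that proton motion was cheap beside hydride motion, so O6-H6 should change before H6-N7. The forecaster pictured the carbonyl and the amine as equally formed at the saddle, so the transition state should be central.

Now to the calculation: unless something else is named, an energy here is an electronic energy at B3LYP-D3(BJ)/def2-SVP in the gas phase and a barrier is counted from the complex of the two partners. By bond order is meant the Wiberg bond order in the IAO basis, by charge the IAO charge.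

Where on the path does the transition state lie? The transition state is reached at 46% of the stretch of the path in which the bonds change.

How high is it? The calculation reports a barrier that comes to 36.7 kcal/mol above the complex of the two partners, in electronic energy at ωB97M-V/def2-TZVP//B3LYP-D3(BJ)/def2-SVP in the gas phase. The path itself has a barrier that comes to 31.4 kcal/mol above the complex of the two partners, in electronic energy at B3LYP-D3(BJ)/def2-SVP in the gas phase. The blind forecast of 39.0 kcal/mol for the barrier in electronic energy above the complex of the two partners at B3LYP-D3(BJ)/def2-SVP in the gas phase lies 7.6 kcal/mol over the calculated value.

How many stages does the path have? The blind forecast that the path would run in one stage holds: the path has a single stage.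

What do H1 and H6 stand between a little further on? The point at 48% of the stretch of the path in which the bonds change has an electronic energy at B3LYP-D3(BJ)/def2-SVP in the gas phase of 31.2 kcal/mol above the complex of the two partners, with 1.50 Å for H1-C2 (bond order 0.37), 1.13 Å for H6-N7 (0.61), 1.30 Å for H1-C1 (0.55), 1.37 Å for O6-H6 (0.28).

How far have the four bonds gone at the saddle? The blind forecast that the transition state would be central holds: the four forming and breaking bonds have made 48% of their change in bond order at the transition state, on average: by that measure (under 40% early, over 60% late) it is central; where it lies on the way, in per cent of the stretch, is another measure.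

Which of O6-H6 and H6-N7 moves sooner? The blind forecast that O6-H6 would change before H6-N7 along the path stays open: the calculation does not settle it.

Where does each of these two reach its midpoint? O6-H6 is half changed at 41% of the stretch of the path in which the bonds change, and H6-N7 is half changed at 41% of that stretch.

And the two bonds to H1? H1-C1 is half changed at 52% of that stretch, and H1-C2 is half changed at 53% of that stretch.

What remains of H1-C1 and O6-H6 further on? The point at 96% of the stretch of the path in which the bonds change has an electronic energy at B3LYP-D3(BJ)/def2-SVP in the gas phase of 8.3 kcal/mol above the complex of the two partners, with 1.12 Å for H1-C2 (bond order 0.87), 1.02 Å for H6-N7 (0.85), 1.91 Å for H1-C1 (0.06), 1.75 Å for O6-H6 (0.06).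

From the point at 96% of that stretch the energy has 10.6 kcal/mol yet to fall to the minimum at the product end of the path. The step has a reaction energy of -2.3 kcal/mol between the minima at the two ends of the path, in electronic energy at B3LYP-D3(BJ)/def2-SVP in the gas phase.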